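One ring, one pair of bonds to break, one diene and one molecule of sulfur dioxide at the end: what is left to tell the endo path from the exo path?

The starting material is `C[C:4]1=[C:9](C2CCC2)[CH2:7][O:1][S@:2](=O)[CH2:8]1`, a six-membered ring with sulfur and oxygen side by side. Read it round from sulfur. S2 carries an oxygen of its own outside the ring and is joined to O1 and to C8. O1 is joined to the methylene carbon C7, and C7 to C9. C9 is double-bonded to C4, and C4 leads through the methylene carbon C8 back to S2. A methyl group stands on C4 and a cyclobutyl ring on C9.

The step as drawn is `C[C:4]1=[C:9](C2CCC2)[CH2:7][O:1][S@:2](=O)[CH2:8]1>>C[C:4]([C:9](C1CCC1)=[CH2:7])=[CH2:8].O=[S:2]=[O:1]`. Two bonds break: C8-S2 and C7-O1. The ring comes apart into two molecules. C8-C4 rises to a double bond, C9-C7 rises to a double bond, C4-C9 drops to a single bond, and O1-S2 rises to a double bond. The four carbons C7, C9, C4 and C8 now make up the chain of the diene `C=C(C)C(=C)C1CCC1`, while S2 leaves with both its oxygens as `O=S=O`. The methyl group and the cyclobutyl ring stay as they are.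

Both paths start from this one structure, end at these two molecules and break these two bonds. At each transition state the reacting atoms form a ring of six atoms. The paths go by their names, endo and exo, and the drawing alone leaves the rest open. How far has C8-S2 come at each transition state? What is the synchronicity at each? And how high is each barrier, counted from the one reactant they share?

Start with the bonds. Bond orders are Wiberg bond orders in the IAO basis, at B3LYP-D3(BJ)/def2-SVP. Along the endo path, C8-S2 stands at 47% of its change in bond order at the endo transition state, and this saddle point has a synchronicity of 0.89 at the endo transition state. Along the exo path, C8-S2 stands at 53% of its change in bond order at the exo transition state, and this saddle point has a synchronicity of 0.96 at the exo transition state.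

Now the energies. The level is ωB97M-V/def2-TZVP//B3LYP-D3(BJ)/def2-SVP in the gas phase, the energies are given in electronic energy and a barrier is counted from the reactant at its lowest located minimum, unless something else is named. For the overall step, the reaction energy in electronic energy between the separate, relaxed molecules of the two sides at ωB97M-V/def2-TZVP//B3LYP-D3(BJ)/def2-SVP in the gas phase on the endo path, 8.6 kcal/mol, and that on the exo path, 8.6 kcal/mol, are about the same. Turning to the climb to each transition state, from the endo path to the exo path the barrier in electronic energy above the reactant at its lowest located minimum at ωB97M-V/def2-TZVP//B3LYP-D3(BJ)/def2-SVP in the gas phase goes up by 4.1 kcal/mol, from 21.7 kcal/mol to 25.8 kcal/mol. With the two barriers in view, the endo path is favoured over the exo path, of the paths computed.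

Where, then, do the two transition states stand apart? Begin with their place on the path: the transition state is central in both paths. Next come the breaking bonds as a set: the two paths are about the same in the mean share of their change in bond order that the two breaking bonds have made and the share of its change in bond order that C7-O1 has made, all at the transition state. The contrast lies in one bond: the share of its change in bond order that C8-S2 has made at the endo transition state, 47%, is smaller than that at the exo transition state, 53%. The second contrast lies in the synchronicity: the synchronicity at the endo transition state, 0.89, is smaller than that at the exo transition state, 0.96. One further pair of barriers belongs beside these: the barrier in electronic energy above the reactant at its lowest located minimum at B3LYP-D3(BJ)/def2-SVP in the gas phase on the exo path, 20.3 kcal/mol, is higher than that on the endo path, 17.0 kcal/mol.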